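The ring of atoms in which the bonds change is read off this reaction: `C[C:2](=[CH2:6])[C:4](F)=[CH2:5].C/[N:1]=[CH:8]/C1CC1>>C[C:2]1=[C:4](F)[CH2:5][C@@H:8](C2CC2)[N:1](C)[CH2:6]1`.

The step drawn here, read from left to right, is a hetero-Diels-Alder reaction of a diene with a heterodienophile.

Which atoms make up that ring? On the left, C5 and C6 are the two methylene ends of a chain of four carbons, C5, C4, C2 and C6. Fluorine sits on C4 and a methyl group on C2. The partner carries its double bond between N1 and C8, with a methyl group on N1 and the cyclopropyl group on C8. At the saddle point the reacting atoms form a ring of six atoms: C5, C4, C2, C6, N1 and C8. The transition state is endo.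

What has to change in that ring? Two bonds form: C5-C8 forms, and C6-N1 forms. C5-C4 drops to a single bond, C2-C6 drops to a single bond, and C8-N1 drops to a single bond. C4-C2 rises to a double bond, and the product keeps fluorine and methyl on the two ends of it.

Where does the geometry come from? The saddle point and the minima on both sides were optimised at B3LYP-D3(BJ)/def2-SVP, and each other level here is a single point on those geometries. How high is the barrier at each level, and what does the reaction energy come to?

Energies are given in electronic energy at B3LYP-D3(BJ)/def2-SVP in the gas phase and a barrier is counted from the separated molecules, unless something else is named. The calculation arrives at a 21.0 kcal/mol barrier in electronic energy above the separated molecules at B3LYP-D3(BJ)/def2-SVP in the gas phase. For the whole step it has a reaction energy that comes to -33.3 kcal/mol in electronic energy between the separate, relaxed molecules of the two sides at B3LYP-D3(BJ)/def2-SVP in the gas phase.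

What happens when the functional stays and the basis set changes? The same structures then carry a 26.2 kcal/mol barrier in electronic energy above the separated molecules at B3LYP-D3(BJ)/def2-TZVP//B3LYP-D3(BJ)/def2-SVP in the gas phase. The step comes with a reaction energy that comes to -24.6 kcal/mol in electronic energy between the separate, relaxed molecules of the two sides at B3LYP-D3(BJ)/def2-TZVP//B3LYP-D3(BJ)/def2-SVP in the gas phase. Going from B3LYP-D3(BJ)/def2-SVP to B3LYP-D3(BJ)/def2-TZVP//B3LYP-D3(BJ)/def2-SVP, in electronic energy in the gas phase, raises the barrier, counted from the separated molecules, by 5.2 kcal/mol.

And with a different functional and a different basis set? Next comes a 27.1 kcal/mol barrier in electronic energy above the separated molecules at ωB97X-D/6-311+G(d,p)//B3LYP-D3(BJ)/def2-SVP in the gas phase. Beside it stands a reaction energy that comes to -34.9 kcal/mol in electronic energy between the separate, relaxed molecules of the two sides at ωB97X-D/6-311+G(d,p)//B3LYP-D3(BJ)/def2-SVP in the gas phase. Going from B3LYP-D3(BJ)/def2-SVP to ωB97X-D/6-311+G(d,p)//B3LYP-D3(BJ)/def2-SVP, in electronic energy in the gas phase, raises the barrier, counted from the separated molecules, by 6.1 kcal/mol.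

One level remains, which keeps that second functional and takes another basis set. Here the calculation has a 28.7 kcal/mol barrier in electronic energy above the separated molecules at ωB97X-D/def2-TZVP//B3LYP-D3(BJ)/def2-SVP in the gas phase. The step carries a reaction energy that comes to -33.1 kcal/mol in electronic energy between the separate, relaxed molecules of the two sides at ωB97X-D/def2-TZVP//B3LYP-D3(BJ)/def2-SVP in the gas phase. Going from B3LYP-D3(BJ)/def2-SVP to ωB97X-D/def2-TZVP//B3LYP-D3(BJ)/def2-SVP, in electronic energy in the gas phase, raises the barrier, counted from the separated molecules, by 7.7 kcal/mol.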